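`COC(=O)C[C:7]#[N+:4][S-:6].CCOC(=O)[C:2]#[CH:1]`

Start with what the drawing shows. In the first partner, C7 is triple-bonded to N4, N4 carries the positive charge, and S6 sits on N4 with the negative charge. C7 also bears a methylene group, and that methylene carries a methyl ester. In the second partner, C2 carries an ethyl ester and C1, the other end of the triple bond, carries a hydrogen. The reaction as drawn is `COC(=O)C[C:7]#[N+:4][S-:6].CCOC(=O)[C:2]#[CH:1]>>CCOC(=O)[c:2]1[c:7](CC(=O)OC)[n:4][s:6][cH:1]1`. C7-C2 forms and S6-C1 forms, so a five-membered ring closes.

As drawn, from left to right, this step is a 1,3-dipolar cycloaddition of a nitrile sulfide to an alkyne.

The forecaster reasoned that nitrile sulfides are high-energy dipoles that fragment easily. It reasoned that such a dipole should react with an activated alkyne at small reorganization cost. The forecaster also expected a strongly negative reaction energy. It reasoned that a triple bond and the nitrile-like bond would be traded for two new sigma bonds and an aromatic ring. It also thought that the unstable starting dipole would add to the drop.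

Now for the height of the climb. What follows is electronic energy at ωB97M-V/def2-TZVP on geometries from B3LYP-D3(BJ)/def2-SVP in the gas phase wherever nothing else is named, with each barrier counted from the separated molecules. The calculation finds a barrier in electronic energy above the separated molecules at ωB97M-V/def2-TZVP//B3LYP-D3(BJ)/def2-SVP in the gas phase that comes to 2.2 kcal/mol. On that barrier, the blind forecast of 9.0 kcal/mol for the barrier in electronic energy above the separated molecules at ωB97M-V/def2-TZVP//B3LYP-D3(BJ)/def2-SVP in the gas phase lies 6.8 kcal/mol over the calculated value.

The same saddle point can be quoted in other kinds of energy. With vibrations brought in, the step has a barrier in electronic energy with zero-point energy above the separated molecules at ωB97M-V/def2-TZVP//B3LYP-D3(BJ)/def2-SVP in the gas phase that comes to 3.1 kcal/mol. The enthalpy figure is a barrier in enthalpy above the separated molecules at ωB97M-V/def2-TZVP//B3LYP-D3(BJ)/def2-SVP in the gas phase that comes to 2.6 kcal/mol. Free energy brings a barrier in free energy (harmonic, 1 atm) above the separated molecules at ωB97M-V/def2-TZVP//B3LYP-D3(BJ)/def2-SVP in the gas phase that comes to 17.4 kcal/mol.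

Grimme's treatment of low modes gives each vibration an entropy between that of a harmonic oscillator and that of a free rotor, closer to the rotor the softer the vibration, while zero-point energy and enthalpy stay harmonic. That treatment yields a barrier in free energy (low modes after Grimme, 1 atm) above the separated molecules at ωB97M-V/def2-TZVP//B3LYP-D3(BJ)/def2-SVP in the gas phase that comes to 17.6 kcal/mol. Changing the standard state, the harmonic route shows a barrier in free energy (harmonic, 1 M) above the separated molecules at ωB97M-V/def2-TZVP//B3LYP-D3(BJ)/def2-SVP in the gas phase that comes to 15.5 kcal/mol, and the low-mode route shows a barrier in free energy (low modes after Grimme, 1 M) above the separated molecules at ωB97M-V/def2-TZVP//B3LYP-D3(BJ)/def2-SVP in the gas phase that comes to 15.8 kcal/mol.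

All of those counts begin at the separated molecules. The two partners also form a complex, and a chemist can start the count there instead. From that complex the step has a barrier in electronic energy above the complex of the two partners at ωB97M-V/def2-TZVP//B3LYP-D3(BJ)/def2-SVP in the gas phase that comes to 12.1 kcal/mol. The free-energy count from the same place is a barrier in free energy (harmonic, 1 M) above the complex of the two partners at ωB97M-V/def2-TZVP//B3LYP-D3(BJ)/def2-SVP in the gas phase that comes to 14.3 kcal/mol. Counted from the complex of the two partners the barrier in electronic energy at B3LYP-D3(BJ)/def2-SVP in the gas phase is 13.7 kcal/mol higher than counted from the separated molecules. Keep basis-set superposition in mind: with a double-zeta basis, partners that sit close use each other's basis functions, so the complex and the saddle point both come out a few kcal/mol too low relative to the separated molecules.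

That leaves the place where the step leads. The step shows a -98.6 kcal/mol reaction energy in electronic energy between the separate, relaxed molecules of the two sides at ωB97M-V/def2-TZVP//B3LYP-D3(BJ)/def2-SVP in the gas phase. The blind forecast of -67.0 kcal/mol for the reaction energy in electronic energy between the separate, relaxed molecules of the two sides at ωB97M-V/def2-TZVP//B3LYP-D3(BJ)/def2-SVP in the gas phase lies 31.6 kcal/mol over the calculated value. The path carries a -88.0 kcal/mol reaction energy in electronic energy between the minima at the two ends of the path at ωB97M-V/def2-TZVP//B3LYP-D3(BJ)/def2-SVP in the gas phase. The geometry method reports a -79.3 kcal/mol reaction energy in electronic energy between the minima at the two ends of the path at B3LYP-D3(BJ)/def2-SVP in the gas phase.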